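In the reaction as drawn, `CCOC(=O)[C@@H:3]([CH:4]=[CH2:9])[O:1][C:5](C(Cl)(Cl)Cl)=[NH:2]>>CCOC(=O)/[CH:3]=[CH:4]\[CH2:9][NH:2][C:5](C(Cl)(Cl)Cl)=[O:1]`, C3 carries the ethyl ester group and one hydrogen, and C5 carries the trichloromethyl group. As drawn, from left to right, this step is a [3,3]-sigmatropic rearrangement of an allylic imidate to an amide (the Overman type). The reactant, `[CH2:9]=[CH:4][C@@H:3]([O:1][C:5](=[NH:2])C(Cl)(Cl)Cl)C(=O)OCC`, is an open-chain trichloroacetimidate with no ring in it. C3 is its one stereocentre, bonded to O1, to the carbonyl carbon of the ester group, to C4 and to hydrogen. C4 and C9 make up a terminal vinyl group, with C9 as its methylene end. O1 links C3 to C5, and C5 is double-bonded to N2, which bears one hydrogen. The product, `CCOC(=O)/[CH:3]=[CH:4]\[CH2:9][NH:2][C:5](=[O:1])C(Cl)(Cl)Cl`, is a trichloroacetamide at one end and an unsaturated ethyl ester at the other, and it has no stereocentre. Its carbonyl oxygen O1 and its nitrogen N2 both sit on C5, and N2 is joined to the methylene carbon C9. The ester group and C9 stand on the same side of the new double bond between C3 and C4. On the product side N2-C9 is a new bond, and O1-C3 is gone. C5-O1 rises to a double bond, and N2-C5 drops to a single bond. C3-C4 rises to a double bond, and C4-C9 drops to a single bond. The geometries come from B3LYP-D3(BJ)/def2-SVP and stay the same at both levels; each reaction energy is taken between the reactant and the product, each at its lowest located minimum; electronic energies in the gas phase are used throughout. This step's reaction energy is -27.2 kcal/mol at B3LYP-D3(BJ)/def2-SVP and -24.7 kcal/mol at B3LYP-D3(BJ)/def2-TZVP: the reaction energy shifts by +2.5 kcal/mol. For this class (279 counted steps), the same change of level shifts the reaction energy by +1.6 kcal/mol in the median, by +0.6 kcal/mol to +2.5 kcal/mol in eight of ten; this step, one of those counted, lies at the upper end of that span. As to a further step of the class, add 1.6 kcal/mol to the value at B3LYP-D3(BJ)/def2-SVP, and the result estimates that step's reaction energy at B3LYP-D3(BJ)/def2-TZVP, with a margin of 1.0 kcal/mol (how far that span reaches from its median); such a margin covers the move from one level to the other and says nothing of the error left at the second. Worked on this step, -27.2 kcal/mol plus 1.6 kcal/mol makes -25.6 kcal/mol; the calculation at B3LYP-D3(BJ)/def2-TZVP has -24.7 kcal/mol, a gap of 0.9 kcal/mol, inside the margin.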